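Notes to self on what "the barrier" means for one substitution step, `O=[C:4](C(F)(F)F)[O-:8].C[CH:2](C)[Cl:7]>>C[CH:2](C)[O:8][C:4](=O)C(F)(F)F.[Cl-:7]`.

Start with the drawn structures. In `C[CH:2](C)[Cl:7]`, C2 carries two methyl groups, one hydrogen and the chlorine Cl7. In `O=[C:4](C(F)(F)F)[O-:8]`, O8 bears the formal negative charge and sits on the carboxylate carbon C4, which also holds the carbonyl oxygen and the trifluoromethyl group. On the product side O8-C2 forms and C2-Cl7 breaks, giving the ester `CC(C)OC(=O)C(F)(F)F` and free chloride `[Cl-]`. The negative charge passes from the carboxylate to the chloride.

How high is the saddle point, and how does that height depend on what is being quoted? Convention before anything else: what follows is electronic energy at ωB97M-V/def2-TZVP on geometries from B3LYP-D3(BJ)/ma-def2-SVP (with p functions on hydrogen) in a conductor-like polarizable continuum model of acetonitrile wherever nothing else is named, with each barrier counted from the separated molecules; the geometries were optimised in that medium too.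

In that convention the calculation gives a barrier in electronic energy above the separated molecules at ωB97M-V/def2-TZVP//B3LYP-D3(BJ)/ma-def2-SVP (with p functions on hydrogen) in a conductor-like polarizable continuum model of acetonitrile that comes to 20.6 kcal/mol.

Now the kinds of energy, one after another. With vibrational zero-point terms included there is a barrier in electronic energy with zero-point energy above the separated molecules at ωB97M-V/def2-TZVP//B3LYP-D3(BJ)/ma-def2-SVP (with p functions on hydrogen) in a conductor-like polarizable continuum model of acetonitrile that comes to 20.0 kcal/mol. The enthalpy of activation is the enthalpy of the saddle point minus that of the starting molecules, meaning electronic energy with zero-point and thermal terms plus the pressure-volume term. For this step it appears as a barrier in enthalpy above the separated molecules at ωB97M-V/def2-TZVP//B3LYP-D3(BJ)/ma-def2-SVP (with p functions on hydrogen) in a conductor-like polarizable continuum model of acetonitrile that comes to 20.7 kcal/mol. The free energy comes next, and going from electronic energy to free energy (harmonic, 1 atm) at B3LYP-D3(BJ)/ma-def2-SVP (with p functions on hydrogen) in a conductor-like polarizable continuum model of acetonitrile raises the barrier, counted from the separated molecules, by 8.2 kcal/mol. The computed value is a barrier in free energy (harmonic, 1 atm) above the separated molecules at ωB97M-V/def2-TZVP//B3LYP-D3(BJ)/ma-def2-SVP (with p functions on hydrogen) in a conductor-like polarizable continuum model of acetonitrile that comes to 28.8 kcal/mol. Changing the standard state yields a barrier in free energy (harmonic, 1 M) above the separated molecules at ωB97M-V/def2-TZVP//B3LYP-D3(BJ)/ma-def2-SVP (with p functions on hydrogen) in a conductor-like polarizable continuum model of acetonitrile that comes to 26.9 kcal/mol. What does the treatment of the low modes do? With it the step has a barrier in free energy (low modes after Grimme, 1 atm) above the separated molecules at ωB97M-V/def2-TZVP//B3LYP-D3(BJ)/ma-def2-SVP (with p functions on hydrogen) in a conductor-like polarizable continuum model of acetonitrile that comes to 31.0 kcal/mol, and at the other standard state a barrier in free energy (low modes after Grimme, 1 M) above the separated molecules at ωB97M-V/def2-TZVP//B3LYP-D3(BJ)/ma-def2-SVP (with p functions on hydrogen) in a conductor-like polarizable continuum model of acetonitrile that comes to 29.1 kcal/mol.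

Next, the same geometries at other levels of theory: the barrier in electronic energy above the separated molecules in a conductor-like polarizable continuum model of acetonitrile, always with the saddle point and the minima on both sides as optimised at B3LYP-D3(BJ)/ma-def2-SVP (with p functions on hydrogen), comes to 15.2 kcal/mol at B3LYP-D3(BJ)/ma-def2-SVP (with p functions on hydrogen), 17.1 kcal/mol at B3LYP-D3(BJ)/def2-TZVP, 22.4 kcal/mol at M06-2X/def2-TZVP, 21.0 kcal/mol at PBE0-D3(BJ)/def2-TZVP and 20.6 kcal/mol at ωB97M-V/def2-TZVP.

Finally the medium, against the isolated system. For the medium of the geometries, going from the gas phase to a conductor-like polarizable continuum model of acetonitrile at B3LYP-D3(BJ)/ma-def2-SVP (with p functions on hydrogen), both on the geometries optimised in a conductor-like polarizable continuum model of acetonitrile, in electronic energy, raises the barrier, counted from the separated molecules, by 9.3 kcal/mol. For the second medium, going from the gas phase to a conductor-like polarizable continuum model of dichloromethane at B3LYP-D3(BJ)/ma-def2-SVP (with p functions on hydrogen), both on the geometries optimised in a conductor-like polarizable continuum model of acetonitrile, in electronic energy, raises the barrier, counted from the separated molecules, by 8.6 kcal/mol. For the third, going from the gas phase to a conductor-like polarizable continuum model of water at B3LYP-D3(BJ)/ma-def2-SVP (with p functions on hydrogen), both on the geometries optimised in a conductor-like polarizable continuum model of acetonitrile, in electronic energy, raises the barrier, counted from the separated molecules, by 9.4 kcal/mol.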